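What can be read off before any number? The reactant is `C[CH:8]1[CH2:5][C:7](C)(C)[C:6]1(O)O`, a ring of four carbons. C6 bears two hydroxyl groups. Its ring neighbour C7 bears two methyl groups, and its other ring neighbour C8 bears one methyl group and one hydrogen. C5, a methylene group, sits between C7 and C8.

Which bonds have to change? That depends on the channel. Channel 2 is drawn as `C[CH:8]1[CH2:5][C:7](C)(C)[C:6]1(O)O>>C[CH:8]=[C:6](O)O.C[C:7](C)=[CH2:5]`. Between reactant and products C6-C7 and C8-C5 break, C6-C8 rises to a double bond and C7-C5 rises to a double bond. The ring comes apart into two molecules, `CC=C(O)O` and `C=C(C)C`. Channel 1 is drawn as `CC1(C)C[CH:8](C)[C:6]1(O)[OH:4]>>CC(C)(C[CH2:8]C)[C:6](O)=[O:4]`. Here C8-C6 breaks, O4-H4 breaks, C8-H4 forms and C6-O4 rises to a double bond. The ring opens to one molecule, the carboxylic acid `CCCC(C)(C)C(=O)O`. In each channel the reacting atoms form a ring of four atoms at the transition state.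

What would one expect from these structures alone? The forecaster reasoned that channel 1 would be awkward, with H4 shifting from O4 to C8 in a four-centre arrangement. It thought that the hydrogen would not reach C8 comfortably while C8-C6 stretched. The forecaster argued that the single methyl on C8 would give poor support to the positive character it took to be developing there, but that polarity is probably mistaken, since C8 takes up the hydroxyl proton and should gain negative character. The forecaster pictured the saddle point of channel 2 as biradical-like, with its two breaking bonds lengthening. It reasoned that the methyl groups on C7, the hydroxyl groups on C6 and the methyl group on C8 would each help the radical-like sites. The forecaster expected that channel 2 would have the lower barrier, and it guessed a size for the gap between the two.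

The level is B3LYP-D3/TZVP in the gas phase and the energies are given in electronic energy, unless something else is named; a barrier is counted from the reactant as the data set optimised it on its own. The energies are the RGD1 data set's own, at B3LYP-D3/TZVP; the set assigned each saddle point to its reaction with a trained classifier and reports no path followed from any of them at a DFT level; bond orders and charges are ours, at B3LYP-D3(BJ)/def2-SVP on the data set's geometries. The blind forecast that channel 2 would have the lower barrier does not hold: the barrier in electronic energy at B3LYP-D3/TZVP in the gas phase (above the reactant as the data set optimised it on its own) on channel 1, 64.7 kcal/mol, is lower than that on channel 2, 88.1 kcal/mol. On the size of the gap, the blind forecast of 8.0 kcal/mol for the gap by which channel 2 would lie below the other, both barriers taken in electronic energy at B3LYP-D3/TZVP in the gas phase (above the reactant as the data set optimised it on its own), came out 31.4 kcal/mol too large.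

What do the two saddle points look like? For channel 2 the bonds to inspect are the two that break. C6-C7 at the transition state of channel 2, 2.30 Å, is longer than C8-C5, 2.04 Å. How far have they come in their change? A scale is needed for that: by bond order is meant the Wiberg bond order in the IAO basis, at B3LYP-D3(BJ)/def2-SVP on the data set's geometries. On average the two breaking bonds stand at 67% of their change in bond order at the transition state of channel 2.

Channel 1 has three forming and breaking bonds to inspect. Its saddle point shows 1.53 Å for C8-H4 and 1.21 Å for O4-H4 and 2.07 Å for C8-C6 at the transition state of channel 1. How far have these three come? On average the three forming and breaking bonds stand at 47% of their change in bond order.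

Does the energy between the two sides of each reaction belong in the account? The reaction energy in electronic energy at B3LYP-D3/TZVP in the gas phase (between the molecules of the two sides, each as the data set optimised it on its own) on channel 2, 18.5 kcal/mol, is higher than that on channel 1, -28.3 kcal/mol.

What may be said of the outcome from two barriers? The barrier in electronic energy at B3LYP-D3/TZVP in the gas phase (above the reactant as the data set optimised it on its own) of channel 2 lies 23.4 kcal/mol above that of channel 1. No winner is named among these channels: the data set holds further channels from this reactant that are not told here.

What then sets the two saddle points apart? One quantity to test is the synchronicity. The synchronicity at the transition state of channel 1, 0.78, and that at the transition state of channel 2, 0.83, are about the same. A second question is where each saddle point stands between its own reactant and product. The transition state of channel 2 is late, and the transition state of channel 1 is central. Inside channel 1 a last question remains: how does the new C8-H4 bond compare with the two bonds set against it? O4-H4 is further along than C8-H4 at the transition state of channel 1, and at the transition state of channel 1, C8-H4 is less advanced than C8-C6.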